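Take the reactant end of the path, where each partner still has the bonds drawn for it. One partner is `[CH:4]#[N+:5][S-:9]`, a chain of three heavy atoms. C4 carries one hydrogen and is triply bonded to N5. N5 carries the positive formal charge and is joined to S9, which carries the negative one. The other partner is `CC(C)O[CH:6]=[C:1](C)C`. Its carbon-carbon double bond is C6-C1. C6 carries one hydrogen and an isopropoxy group, attached through oxygen, and C1 carries two methyl groups.

Drawn from left to right, the partners join to `CC(C)O[C@H]1C=NSC1(C)C`, and the full step with its labels is `[CH:4]#[N+:5][S-:9].CC(C)O[CH:6]=[C:1](C)C>>CC(C)O[C@H:6]1[CH:4]=[N:5][S:9][C:1]1(C)C`. As drawn, from left to right, this step is a 1,3-dipolar cycloaddition of a nitrile sulfide to an alkene.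

Two bonds form in this step. C4-C6 links the carbon end of the chain to the carbon that bears the isopropoxy group. S9-C1 links the sulfur end of the chain to the carbon that bears the two methyl groups. C6-C1 drops to a single bond. C4-N5 is drawn triple on the left and double on the right, and N5 stays joined to S9. The drawn product has a five-membered ring, with the isopropoxy group on one ring carbon and both methyl groups on another.

For the path itself two conventions apply. The level is B3LYP-D3(BJ)/def2-SVP in the gas phase and the energies are given in electronic energy, unless something else is named; a barrier is counted from the complex of the two partners. Bond orders are Wiberg bond orders in the IAO basis and charges are IAO charges.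

How far apart do C4 and C6 stand near the start of the stretch in which the bonds change, and S9 and C1? 1% into the stretch of the path in which the bonds change, the electronic energy at B3LYP-D3(BJ)/def2-SVP in the gas phase stands at 13.4 kcal/mol above the complex of the two partners; C4-C6 is 2.57 Å long (bond order 0.06), S9-C1 is 3.07 Å long (0.04).

Where does the transition state lie? The transition state lies at 27% of the stretch of the path in which the bonds change.

How high is that point? The calculation finds a barrier in electronic energy above the complex of the two partners at B3LYP-D3(BJ)/def2-SVP in the gas phase that comes to 19.3 kcal/mol. Beside it stands a barrier in electronic energy above the complex of the two partners at ωB97M-V/def2-TZVP//B3LYP-D3(BJ)/def2-SVP in the gas phase that comes to 22.6 kcal/mol.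

How far have the bond changes come at the transition state? Judged by how far the bond changes have come at the transition state, 28% on average (under 40% early, over 60% late), the transition state is early; the per cent of the stretch says where it lies on the way, which is another measure. Along the path the bonds change in one stage.

What has become of C4-C6 and S9-C1 at the next point of the path? 50% into the stretch of the path in which the bonds change, the electronic energy at B3LYP-D3(BJ)/def2-SVP in the gas phase stands at 10.0 kcal/mol above the complex of the two partners; C4-C6 is 1.83 Å long (bond order 0.71), S9-C1 is 2.72 Å long (0.50).

At 50% of that stretch the path is not yet at its end: the energy there lies 40.8 kcal/mol above the minimum at the product end of the path. The calculation gives a reaction energy of -30.8 kcal/mol in electronic energy between the minima at the two ends of the path at B3LYP-D3(BJ)/def2-SVP in the gas phase. This step's reaction energy is better taken from ωB97M-V/def2-TZVP, which on the same geometries gives -40.4 kcal/mol.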